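`CCO/[CH:7]=[CH:9]\[CH2:1][N:3]=[N+:4]=[N-:5]>>CCO[C@@H:7]([CH:9]=[CH2:1])[N:5]=[N+:4]=[N-:3]`

`CC(C)(C)/[CH:7]=[CH:9]\[CH2:1][N:3]=[N+:4]=[N-:5]>>CC(C)(C)[C@H:7]([CH:9]=[CH2:1])[N:5]=[N+:4]=[N-:3]`

Each of the two reactions drawn here, read from left to right, is a [3,3]-sigmatropic shift of an allylic azide (Winstein rearrangement).

The single change between the two structures is the group on C7: an ethoxy group, bonded through its oxygen, in the ethoxy member, and a tert-butyl group, bonded through its central carbon, in the tert-butyl member. Everything else in the two reactants is drawn alike. Each reactant holds a three-carbon chain, C7, C9 and C1, with a double bond between C7 and C9. C1 is a methylene carbon and carries the azide through N3, and the azide runs on through N4 to the end nitrogen, N5. In both reactions the N5-C7 bond forms and the N3-C1 bond breaks. The C9-C7 bond drops to a single bond, and the C1-C9 bond rises to a double bond. C7 is an atom that gains a bond, and the changed group sits directly on it. Each product is again an allylic azide. Its C7 carries a hydrogen, the changed group, C9 and the azide through N5, with N3 now the end nitrogen. C9 and C1 make up a vinyl group with a methylene end.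

A gap is called only where it is larger than 1.0 kcal/mol; both members' barriers are counted from the reactant at its lowest located minimum; both media are asked on one set of geometries, optimised in the gas phase; every barrier below is an electronic energy at B3LYP-D3(BJ)/def2-SVP.

In the gas phase one finds a barrier of 21.7 kcal/mol for the ethoxy member and of 24.3 kcal/mol for the tert-butyl member, a gap of 2.6 kcal/mol with the ethoxy member as the lower.

The ethoxy member's barrier stands at 20.0 kcal/mol and the tert-butyl member's at 23.5 kcal/mol in a conductor-like polarizable continuum model of toluene; between the two lies a gap of 3.5 kcal/mol, the ethoxy member being the lower.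

With the change of medium the ethoxy member's barrier moves by -1.7 kcal/mol and the tert-butyl member's by -0.8 kcal/mol; with its sign, as the tert-butyl member's barrier less the ethoxy member's, the gap reads +2.6 kcal/mol and then +3.5 kcal/mol: a move of 0.9 kcal/mol.

Across 106 counted pairs of 82 reactions in this class, a barrier's move has a median size of 0.8 kcal/mol, a gap's move one of 0.7 kcal/mol, and eight of ten gaps move by no more than 1.0 kcal/mol; where the gap is called in the gas phase, in 92 pairs, the order holds in the conductor-like model of toluene in 91, turns in none and is too close to call in 1; this pair is among those counted.

If a further pair of this class is in question, what the gap is in the gas phase serves as the estimate in the conductor-like model of toluene, and 1.0 kcal/mol is what eight of ten keep within; a barrier by itself moves by 0.8 kcal/mol in the median, more than a gap (0.7 kcal/mol) but less than twice as far; these numbers leave aside how near the continuum model comes to the truth.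

With 0.9 kcal/mol, the move of this pair's gap lies within the 1.0 kcal/mol that eight of ten keep; the pair's order holds: the ethoxy member has the lower barrier in the gas phase and in the conductor-like model of toluene.

How often such an estimate holds was counted on some computed cases of the class; for further cases it may hold less often.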